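I begin where the forecaster began, with the drawn step: `C[C:2](=[O:1])[O:9][CH2:4][CH2:6]c1ccco1>>C[C:2]([OH:1])=[O:9].c1coc([CH:6]=[CH2:4])c1`. The forecaster thought of the furan ring on C6. It reasoned that this ring would conjugate with the double bond developing between C4 and C6. It also expected the ring to weaken the H6-C6 bond. The forecaster concluded that the barrier should sit a little beneath that of a plain ethyl ester.

As drawn, from left to right, this step is an ester pyrolysis (syn elimination of an acid from a carboxylic or carbonic ester).

Now I read the drawing for myself. The ester oxygen O9 sits on C4. C4 is joined to C6. C6 carries the furan ring and H6. The carbonyl oxygen O1 sits on C2, and C2 also holds O9. H6-O1 forms. H6-C6 breaks. C4-O9 breaks. C6-C4 rises to a double bond. O9-C2 rises to a double bond. C2-O1 drops to a single bond. The right side of the arrow holds `CC(=O)O` and `C=Cc1ccco1`.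

Back to the forecaster and the geometry. The forecaster pictured H6 caught between C6 and O1. It expected H6-O1 to be the shorter of the two, since the transfer to O1 would be well on once the carbon-oxygen bond had largely cleaved. The forecaster assumed a step strongly uphill in enthalpy and offset by entropy. The forecaster concluded that the transition state would be central.

I put those expectations aside. Now I go to the calculation, one question at a time. What shape does the path have? The path runs in one stage. At the transition state the reacting atoms form a ring of six atoms. The saddle point has a single imaginary frequency of 1588i cm-1. What moves in that mode? H6-C6 makes up 51% of the stretching of the three forming and breaking bonds in the imaginary mode. H6-O1 makes up 48% of the stretching of the three forming and breaking bonds in the imaginary mode, and C4-O9 makes up 1% of the stretching of the three forming and breaking bonds in the imaginary mode.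

Now I measure the bonds, one at a time. I take the bond that H6 leaves. The calculation has an H6-C6 distance of 1.10 Å at the reactant end of the path and an H6-C6 distance of 1.38 Å at the transition state. The forecast of 1.35 Å for H6-C6 was 0.03 Å too short, which counts as a hit.

Next I take the bond that H6 gains. The optimised structures hold an H6-O1 distance of 0.98 Å at the product end of the path and an H6-O1 distance of 1.24 Å at the transition state. On that distance, the forecast of 1.25 Å for H6-O1 was 0.01 Å too long, which counts as a hit.

The third bond is the one to the ester oxygen. Its two distances are a C4-O9 distance of 1.43 Å at the reactant end of the path and a C4-O9 distance of 1.87 Å at the transition state. I keep those and move on.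

How far have the bonds come? By bond order is meant the Wiberg bond order in the IAO basis, by charge the IAO charge, at B3LYP-D3(BJ)/def2-SVP. The three bonds that form or break stand at a bond order of 0.42 for H6-O1 at the transition state, a bond order of 0.40 for H6-C6 and a bond order of 0.47 for C4-O9. The frame of the ring carries a bond order of 1.29 for C6-C4, a bond order of 1.44 for O9-C2 and a bond order of 1.41 for C2-O1. I check the migrating atom too: H6 has a charge of 0.16 e on H6 at the reactant end of the path and a charge of 0.29 e on H6 at the transition state. The oxygen that departs from C4 has a charge of -0.35 e on O9 at the reactant end of the path and a charge of -0.42 e on O9 at the transition state.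

Now the progress, bond by bond. H6-O1 stands at 52% of its change in bond order. H6-C6 stands at 58% of its change in bond order. C4-O9 stands at 50% of its change in bond order. Over all three, the three forming and breaking bonds have made 53% of their change in bond order on average. The calculation also assigns a synchronicity of 0.95 at the transition state. Where, then, does the saddle point lie? The blind forecast that the transition state would be central holds: the saddle point is central.

That leaves the energies. Unless something else is named, an energy here is a free energy (low modes after Grimme, 1 M) at PBE0-D3(BJ)/def2-TZVP on geometries from B3LYP-D3(BJ)/def2-SVP in the gas phase, and a barrier is counted from the reactant at its lowest located minimum. I take the two ends of the step next. Between them the calculation places a reaction energy of 1.8 kcal/mol in free energy (low modes after Grimme, 1 M) between the separate, relaxed molecules of the two sides at PBE0-D3(BJ)/def2-TZVP//B3LYP-D3(BJ)/def2-SVP in the gas phase. Does a continuum medium move the climb? Going from the gas phase to the SMD (solvation model based on density) continuum model of acetonitrile at B3LYP-D3(BJ)/def2-SVP, in electronic energy, moves the barrier, counted from the reactant at its lowest located minimum, by 0.2 kcal/mol, which counts as about the same. Going from the gas phase to the SMD (solvation model based on density) continuum model of toluene at B3LYP-D3(BJ)/def2-SVP, in electronic energy, moves the barrier, counted from the reactant at its lowest located minimum, by 0.2 kcal/mol, which counts as about the same.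

How high is the climb in the gas phase? I commit to the whole set of functionals at once. With the saddle point and the minima on both sides kept as optimised at B3LYP-D3(BJ)/def2-SVP, the barrier in free energy (low modes after Grimme, 1 M) above the reactant at its lowest located minimum in the gas phase comes to 41.0 kcal/mol at B3LYP-D3(BJ)/def2-SVP, 47.3 kcal/mol at M06-2X/6-311+G(d,p), 47.1 kcal/mol at M06-2X/def2-TZVP, 45.6 kcal/mol at ωB97X-D/6-311+G(d,p) and 42.1 kcal/mol at PBE0-D3(BJ)/def2-TZVP. The blind forecast of 42.0 kcal/mol for the barrier in free energy (low modes after Grimme, 1 M) above the reactant at its lowest located minimum at PBE0-D3(BJ)/def2-TZVP//B3LYP-D3(BJ)/def2-SVP in the gas phase was 0.1 kcal/mol too low, which counts as a hit.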